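What could the forecaster see, and what not? It saw one step, drawn as `[H]/N=[CH:3]/[CH:8](C)[CH:6](N)[CH:2]=O>>[H]/N=[CH:3]/[CH:6](N)[CH:8](C)[CH:2]=O`, and the bonds that change, along with the level and the medium. It saw no number of the calculation.

In the drawn reactant the imine carbon C3 is bonded to C8, which bears the methyl group. C8 is bonded to C6, which bears the amino group, and C6 is bonded to the formyl carbon C2. In the product C3 stands on C6 and C2 stands on C8, so C6-C3 and C8-C2 form and C6-C2 and C8-C3 break. The bond between the methyl-bearing and the amino-bearing carbons is present on both sides. What has to be known is how much this exchange costs, how long the changing bonds are at the top, and where the top lies between the two ends.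

The forecaster pictured a double migration in which C2 and C3 would each bridge C6 and C8. It argued that both migrating carbons could spread the bridging electron pair over their pi systems. The forecaster concluded that breaking two strong carbon-carbon bonds through a four-membered arrangement should still be expensive. The forecaster guessed a figure for the barrier from that. The forecaster judged the two groups electronically similar and the two isomers near-degenerate. It concluded that the transition state should be central. It reasoned that the amino-bearing C6 would bear a stretched bond better, and it guessed C6-C3 slightly longer than C6-C2.

First the cost. What follows is electronic energy at ωB97M-V/def2-TZVP on geometries from B3LYP-D3(BJ)/def2-SVP in the gas phase wherever nothing else is named, with each barrier counted from the minimum at the reactant end of the path. How high is the climb over the saddle point? The calculation gives a barrier of 91.8 kcal/mol in electronic energy above the minimum at the reactant end of the path at ωB97M-V/def2-TZVP//B3LYP-D3(BJ)/def2-SVP in the gas phase. The blind forecast of 55.0 kcal/mol for the barrier in electronic energy above the minimum at the reactant end of the path at ωB97M-V/def2-TZVP//B3LYP-D3(BJ)/def2-SVP in the gas phase lies 36.8 kcal/mol under the calculated value. And what separates the two isomers? Their balance comes to a reaction energy of -0.8 kcal/mol in electronic energy between the minima at the two ends of the path at ωB97M-V/def2-TZVP//B3LYP-D3(BJ)/def2-SVP in the gas phase.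

Now the geometry of the saddle point, where the reacting atoms form a ring of four atoms. For C6-C3 the end point is a C6-C3 distance of 1.51 Å at the product end of the path, and the optimised structure has a C6-C3 distance of 1.75 Å at the transition state. The forecast of 2.12 Å for C6-C3 is 0.37 Å longer than the calculated value. Then C6-C2, which begins at a C6-C2 distance of 1.52 Å at the reactant end of the path and stands at a C6-C2 distance of 1.68 Å at the transition state. The forecast of 2.08 Å for C6-C2 is 0.40 Å longer than the calculated value. What of the two bonds at C8? C8-C2 stands at a C8-C2 distance of 1.55 Å, against a C8-C2 distance of 1.51 Å at the product end of the path. C8-C3 stands at a C8-C3 distance of 1.76 Å at the transition state, against a C8-C3 distance of 1.51 Å at the reactant end of the path.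

Distances are one measure, and the electrons give another. The bond orders are of Wiberg's kind, in the IAO basis and the charges are IAO charges, at B3LYP-D3(BJ)/def2-SVP. How far has each bond come? The bond order of C8-C2 at the transition state, 0.84, is larger than that of C6-C3, 0.57, and the bond order of C8-C3 at the transition state, 0.58, is smaller than that of C6-C2, 0.66. C6-C3 has covered 58% of the way to its product bond order at the transition state, and C8-C2 has covered 86% of the way to its product bond order. C6-C2 has covered 32% of the way to its product bond order, while C8-C3 has covered 42% of the way to its product bond order. The four forming and breaking bonds have made 55% of their change in bond order on average.

What do the two carbons that swap partners carry? C2 shows a charge of 0.27 e on C2 at the reactant end of the path and a charge of 0.17 e on C2 at the transition state. C3 shows a charge of 0.05 e on C3 at the reactant end of the path and a charge of 0.04 e on C3 at the transition state.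

Is this a true saddle point, and which bonds move in it? The optimised structure has a single imaginary frequency of 824i cm-1. Of the stretching of the four forming and breaking bonds in the imaginary mode, C6-C3 makes up 45%, and of the stretching of the four forming and breaking bonds in the imaginary mode, C8-C2 makes up 8%. The path has a single stage, and along the path C8-C2 changes before C8-C3.

Where, then, does the saddle point stand between the two ends? The blind forecast that the transition state would be central holds: the transition state is central.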